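Two molecules stand at this fork: the diene `O=[N+]([O-])/[CH:8]=[CH:1]/[CH:3]=[CH2:9]` and the dienophile `C[C:2](C)=[CH:6]C=O`. The nitro group stands on C8, and C9 is the methylene end of the diene. In the dienophile, C2 carries the two methyl groups and C6 carries the formyl group. Two bonds form on every path, and what has to be known is which atoms pair up.

The ortho pairing is drawn as `O=[N+]([O-])/[CH:8]=[CH:1]/[CH:3]=[CH2:9].C[C:2](C)=[CH:6]C=O>>C[C:2]1(C)[CH2:9][CH:3]=[CH:1][C@@H:8]([N+](=O)[O-])[C@H:6]1C=O`, with C9-C2 and C8-C6 as the new bonds. The meta pairing is drawn as `O=[N+]([O-])/[CH:8]=[CH:1]/[CH:3]=[CH2:9].C[C:2](C)=[CH:6]C=O>>C[C:2]1(C)[C@H:8]([N+](=O)[O-])[CH:1]=[CH:3][CH2:9][C@@H:6]1C=O`, with C9-C6 and C8-C2 as the new bonds. Each pairing then goes by two names. On the endo paths the formyl group points towards the diene's two inner carbons, and on the exo paths it points away from them. The two drawings above are the endo cases, and the exo cases end at `C[C:2]1(C)[CH2:9][CH:3]=[CH:1][C@H:8]([N+](=O)[O-])[C@H:6]1C=O` for ortho and `C[C:2]1(C)[C@H:6](C=O)[CH2:9][CH:3]=[CH:1][C@H:8]1[N+](=O)[O-]` for meta. At each transition state the reacting atoms form a ring of six atoms. Around the new bonds, C3-C1 rises to a double bond, while C9-C3, C1-C8 and C2-C6 each drop to a single bond.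

Two questions are open. What do the new bonds look like at each saddle point, and how high is each barrier from the shared start?

Begin with the ortho pairing, where the computed geometry has C9-C2 at 2.08 Å and C8-C6 at 2.40 Å at the transition state of the endo ortho path. The bond orders are of Wiberg's kind, in the IAO basis, at B3LYP-D3(BJ)/def2-SVP. In those terms, C9-C2 has made 47% of its change in bond order at the transition state of the endo ortho path, and C8-C6 has made 27% of its change in bond order. Does exo alter this geometry? Its saddle point has C9-C2 at 2.10 Å and C8-C6 at 2.40 Å at the transition state of the exo ortho path. Here C9-C2 has made 44% of its change in bond order, and C8-C6 has made 28% of its change in bond order.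

The meta pairing has other bonds to measure, and the optimised structure has C9-C6 at 2.17 Å and C8-C2 at 2.35 Å at the transition state of the endo meta path. By bond order, C9-C6 has made 39% of its change in bond order, and C8-C2 has made 31% of its change in bond order. Its counterpart has C9-C6 at 2.18 Å and C8-C2 at 2.34 Å at the transition state of the exo meta path, and here C9-C6 has made 39% of its change in bond order, while C8-C2 has made 32% of its change in bond order.

Geometry alone leaves the heights open, and energies have to come in now. What follows is electronic energy at ωB97M-V/def2-TZVP on geometries from B3LYP-D3(BJ)/def2-SVP in the gas phase, with each barrier counted from the separated molecules, wherever nothing else is named. The calculation gives a 20.9 kcal/mol barrier in electronic energy above the separated molecules at ωB97M-V/def2-TZVP//B3LYP-D3(BJ)/def2-SVP in the gas phase on the endo ortho path. Next comes a 21.2 kcal/mol barrier in electronic energy above the separated molecules at ωB97M-V/def2-TZVP//B3LYP-D3(BJ)/def2-SVP in the gas phase on the exo ortho path. The meta pairing brings a 19.5 kcal/mol barrier in electronic energy above the separated molecules at ωB97M-V/def2-TZVP//B3LYP-D3(BJ)/def2-SVP in the gas phase on the endo meta path. The remaining saddle point shows a 20.0 kcal/mol barrier in electronic energy above the separated molecules at ωB97M-V/def2-TZVP//B3LYP-D3(BJ)/def2-SVP in the gas phase on the exo meta path.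

How wide is the whole field? The four paths span a range of 1.7 kcal/mol between the lowest and the highest value of the barrier in electronic energy above the separated molecules at ωB97M-V/def2-TZVP//B3LYP-D3(BJ)/def2-SVP in the gas phase in the series. Can the two meta paths be told apart? The barrier in electronic energy above the separated molecules at ωB97M-V/def2-TZVP//B3LYP-D3(BJ)/def2-SVP in the gas phase of the exo meta path and that of the endo meta path lie 0.5 kcal/mol apart, which counts as about the same. The endo meta path and the exo meta path lie too close to name a winner. Does the pairing separate the paths under endo? Here the barrier in electronic energy above the separated molecules at ωB97M-V/def2-TZVP//B3LYP-D3(BJ)/def2-SVP in the gas phase on the endo meta path, 19.5 kcal/mol, is lower than that on the endo ortho path, 20.9 kcal/mol. And under exo, the barrier in electronic energy above the separated molecules at ωB97M-V/def2-TZVP//B3LYP-D3(BJ)/def2-SVP in the gas phase on the exo ortho path, 21.2 kcal/mol, is higher than that on the exo meta path, 20.0 kcal/mol.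

What marks each saddle point in its own right? For the ortho pairing, at the transition state of the endo ortho path, C9-C2 is further along than C8-C6. Under exo, C9-C2 is further along than C8-C6 at the transition state of the exo ortho path. For the meta pairing, C9-C6 at the transition state of the endo meta path, 2.17 Å, is shorter than C8-C2, 2.35 Å. Under exo, C8-C2 at the transition state of the exo meta path, 2.34 Å, is longer than C9-C6, 2.18 Å. Where on the way to the products do these saddle points stand? The transition state is early in all four paths.

Now the reaction energies. In rising order of the reaction energy in electronic energy between the separate, relaxed molecules of the two sides at ωB97M-V/def2-TZVP//B3LYP-D3(BJ)/def2-SVP in the gas phase: the exo ortho path, -44.0 kcal/mol, and the exo meta path, -43.5 kcal/mol, about the same; the endo meta path, -42.1 kcal/mol, and the endo ortho path, -41.3 kcal/mol, about the same.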